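`Cc1ccc([C:1](=O)[O:9]/[CH:3]=[CH:5]\[CH:8]=[N:4]\C)cc1`

The bond to be made is N4-C1 and the bond to be broken is O9-C1, in the reaction `Cc1ccc([C:1](=O)[O:9]/[CH:3]=[CH:5]\[CH:8]=[N:4]\C)cc1>>Cc1ccc([C:1](=O)[N:4](C)/[CH:8]=[CH:5]\[CH:3]=[O:9])cc1`. As drawn, from left to right, this step is a 1,5-shift of an acyl group from oxygen to nitrogen.

What is the reactant? It is an enol ester that is also an imine. The carbonyl carbon C1 bears its carbonyl oxygen, an aromatic ring with a methyl group para to C1, and a single bond to O9. From O9 a chain of four atoms runs through C3, C5 and C8 to N4. C3, C5 and C8 each carry one hydrogen. C5-C3 and N4-C8 are drawn as double bonds, and N4 carries a methyl group. O9 and C8 are drawn cis across C5-C3, while the methyl group on N4 and C5 are drawn trans across N4-C8.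

Which bonds of the chain change as well? C3-O9 rises to a double bond and C8-C5 rises to a double bond. N4-C8 drops to a single bond and C5-C3 drops to a single bond.

What stands at the reacting atoms in the product? N4 is an amide nitrogen bonded to C1, C8 and its methyl carbon. C3 and O9 form an aldehyde group. N4 and C3 are drawn cis across C8-C5.

All barriers rest on electronic energies from B3LYP-D3(BJ)/def2-SVP; no structure was relaxed in a solvent model: each such model acts on the gas-phase geometries as they are; the zero of every barrier is the reactant at its lowest located minimum. The barrier of this step is 13.6 kcal/mol in the gas phase, 11.0 kcal/mol in a conductor-like polarizable continuum model of acetonitrile, and the shift is -2.6 kcal/mol. Taking the 155 counted steps of the class together, the same change of medium shifts the barrier by -1.8 kcal/mol in the median, and by -2.9 kcal/mol to -0.5 kcal/mol in eight of ten; this step, itself counted, lies within that span. When a further step of the class is taken up, take 1.8 kcal/mol off its barrier in the gas phase to estimate the one in the conductor-like model of acetonitrile; the margin that goes with the estimate is 1.3 kcal/mol, the span's greatest distance from the median; such a margin leaves the continuum model's own error aside; the margin of this class is larger than half of its median shift (1.3 kcal/mol against 1.8 kcal/mol): in eight of ten counted steps the barrier shifts the same way, by -2.9 kcal/mol at one end and -0.5 kcal/mol at the other. Worked through for this step, 13.6 kcal/mol less 1.8 kcal/mol equals 11.8 kcal/mol; the calculation in the conductor-like model of acetonitrile gives 11.0 kcal/mol; the two lie 0.8 kcal/mol apart, inside the margin; the barrier in the gas phase, left as it is, lies 2.6 kcal/mol from the value computed in the conductor-like model of acetonitrile.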